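`CCOC(=O)[C@H](C)[c:7]1[n:4][s:2][c:6](=O)[o:9]1>>CCOC(=O)[C@H](C)[C:7]#[N+:4][S-:2].O=[C:6]=[O:9]`

`COC(OC)[C@H](C)[c:7]1[n:4][s:2][c:6](=O)[o:9]1>>COC(OC)[C@H](C)[C:7]#[N+:4][S-:2].O=[C:6]=[O:9]`

Each of the two reactions drawn here, read from left to right, is a loss of carbon dioxide from a 1,3,4-oxathiazol-2-one to a nitrile sulfide.

Same core in the ethoxycarbonyl member and the dimethoxymethyl member: a five-membered ring running C7, N4, S2, C6, O9 and back to C7. C6 carries the exocyclic carbonyl oxygen, and C7 carries the side chain. In both, two bonds break, C7-O9 and S2-C6, and no bond forms between atoms that start out apart. The ring opens into two fragments. O9 stays on C6, and C6-O9 rises to a double bond, giving carbon dioxide. N4 stays bonded to both S2 and C7, and C7-N4 is drawn as a triple bond in the other product, with a formal plus on N4 and a formal minus on S2: the nitrile sulfide, side chain intact.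

That side chain starts at a stereocentre bonded to C7, bearing a hydrogen, a methyl and the one group that varies. In the ethoxycarbonyl member the group is an ethyl ester, attached through its carbonyl carbon; in the dimethoxymethyl member it is a carbon with two methoxy groups and a hydrogen. Either way it sits on the carbon next to C7, an atom that loses a bond, and none of the group's own bonds changes in the drawing.

Every barrier below is an electronic energy at B3LYP-D3(BJ)/def2-SVP; two barriers that lie 1.0 kcal/mol or less apart count as too close to call; for either member a barrier is the height above the reactant at its lowest located minimum; one set of geometries, from the gas phase, serves both media. The ethoxycarbonyl member's barrier stands at 32.7 kcal/mol and the dimethoxymethyl member's at 31.0 kcal/mol in the gas phase: the dimethoxymethyl member has the lower barrier, by 1.7 kcal/mol. For the ethoxycarbonyl member the barrier in a conductor-like polarizable continuum model of toluene is 31.9 kcal/mol, for the dimethoxymethyl member it is 30.5 kcal/mol; the dimethoxymethyl member's is the lower by 1.4 kcal/mol. The ethoxycarbonyl member's barrier moves by -0.8 kcal/mol from the gas phase to the conductor-like model of toluene, the dimethoxymethyl member's by -0.5 kcal/mol; taken as the dimethoxymethyl member's barrier less the ethoxycarbonyl member's, the gap is -1.7 kcal/mol in the gas phase and -1.4 kcal/mol in the conductor-like model of toluene, a move of 0.3 kcal/mol. For the 189 pairs counted in this class, which 157 reactions make up, the median size of a barrier's move is 0.5 kcal/mol, that of a gap's move 0.3 kcal/mol; 0.6 kcal/mol or less is the move of eight gaps in ten; where the gap is called in the gas phase, in 73 pairs, the order holds in the conductor-like model of toluene in 63, turns in none and is too close to call in 10; the count takes in this pair too. For a further pair of this class, the gap in the conductor-like model of toluene is estimated as the gap in the gas phase, plus or minus 0.6 kcal/mol in eight cases of ten; a single barrier moves further, though by less than twice as much: 0.5 kcal/mol in the median against 0.3 kcal/mol; how true the continuum model is lies outside these numbers. For this pair the gap's move is 0.3 kcal/mol: within the 0.6 kcal/mol that covers eight cases of ten; the pair's order holds: the dimethoxymethyl member has the lower barrier in the gas phase and in the conductor-like model of toluene.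

How often such an estimate holds was counted on some computed cases of the class; for further cases it may hold less often.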